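Take `[CH:6]#[N+:3][CH2-:4].CO[C:9](C)=[CH2:7]>>CO[C@@:9]1(C)[CH2:4][N:3]=[CH:6][CH2:7]1` and start with what sits on the atoms that react. As drawn, from left to right, this step is a 1,3-dipolar cycloaddition of a nitrile ylide to an alkene. The nitrile ylide `[CH:6]#[N+:3][CH2-:4]` is a chain of three heavy atoms with nothing on it but hydrogen: C6 bears one hydrogen, C4 bears two, and N3 between them bears none. As drawn, N3 carries the formal positive charge and C4 the formal negative charge, and the nitrogen's triple bond goes to the carbon with one hydrogen. The alkene `[CH2:7]=[C:9](C)OC` has two plainly different ends. C7 is a bare methylene end with two hydrogens. C9 bears a methyl group and a methoxy group and has no hydrogen, so all the substitution on this double bond sits at one carbon. Two bonds form, and each joins one end of the ylide to one end of the alkene. C6-C7 forms between the ylide carbon with one hydrogen and the methylene end of the alkene. C4-C9 forms between the ylide carbon with two hydrogens and the alkene carbon that holds the methyl and methoxy groups. C7-C9 drops to a single bond. The product `CO[C@:9]1(C)[CH2:7][CH:6]=[N:3][CH2:4]1` has a new ring of five atoms, made up of one nitrogen and four carbons, and the formal charges of the ylide are gone. The ring keeps one carbon-nitrogen double bond, and its hydrogen stays on C6. C9 is now a stereocentre that carries the methyl and methoxy groups, with C4 and C7 as ring methylene groups on either side of it.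

The geometries come from B3LYP-D3(BJ)/def2-SVP; the barriers, electronic energies in the gas phase, count from the separated molecules. From B3LYP-D3(BJ)/def2-SVP to B3LYP-D3(BJ)/def2-TZVP this step's barrier goes from 12.3 kcal/mol to 14.2 kcal/mol: by +1.9 kcal/mol. Over 104 steps of the class, computed alike, that change has a median of +1.8 kcal/mol; its middle eight tenths run from +1.4 kcal/mol to +2.2 kcal/mol: this step lies inside that span. Add the class's median to a barrier at B3LYP-D3(BJ)/def2-SVP: in eight of ten or more of these steps the sum lay within 0.4 kcal/mol of the barrier at B3LYP-D3(BJ)/def2-TZVP; on a next step of the class allow for as much. For this step too the sum came within the allowance: 14.1 kcal/mol, 0.1 kcal/mol from its barrier at B3LYP-D3(BJ)/def2-TZVP; taken as it is, the barrier at B3LYP-D3(BJ)/def2-SVP misses that at B3LYP-D3(BJ)/def2-TZVP by 1.9 kcal/mol; this step is itself among the 104 steps counted.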